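Reading the drawn structures: `c1c(c(cc2c(=O)c(-c3cc([c:1](c(c3)Cl)[O-:4])Cl)coc12)OC)OC.C[CH2:9][Br:5]>>O=c1c(coc2cc(OC)c(OC)cc12)-c1cc(Cl)[c:1]([O:4][CH2:9]C)c(Cl)c1.[Br-:5]`. O4 carries the negative charge and sits on C1, and both ring carbons next to C1 bear a chlorine. Across that ring from C1 is the link to the bicyclic part with its two methoxy groups, which looks the same on both sides of the arrow. The other partner is small: C9 is a methylene carrying a methyl group and Br5. Between the two sides, O4-C9 forms and C9-Br5 breaks, and Br5 appears as a separate anion in the products.

What happens here is a substitution of halide by an aryloxide.

How high is the barrier of this step, and which of the numbers quotable for this one saddle point is meant? Does the kind of energy shift it, and in which direction? Does the zero shift it?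

The convention for these notes: counting starts at the separated molecules, in gas-phase electronic energy, except where stated. Both geometries and energies were computed with the neural network potential OrbMol v2. On that convention this step shows a 6.2 kcal/mol barrier above the separated molecules, in electronic energy. The path started from one initial conformer.

Now the kind of energy. The treatment of low modes after Grimme gives each vibration an entropy between that of a harmonic oscillator and that of a free rotor, closer to the rotor the softer the vibration, while zero-point energy and enthalpy stay harmonic. With that treatment the step shows an 18.7 kcal/mol barrier above the isolated molecules, in free energy (298 K, 1 atm, low modes treated after Grimme). On the scale of free energy, the barrier counted from the separate molecules lies 12.5 kcal/mol higher than in electronic energy.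

Now the zero. With two partners there is a second choice: count from the minimum on the reactant side, where they sit together. On this count this step shows a 17.4 kcal/mol barrier above the partners' complex, in electronic energy. From the complex of the two partners the electronic barrier is 11.2 kcal/mol higher than from the separate molecules. Same count, other kind of energy: this step shows a 17.5 kcal/mol barrier above the partners' complex, in free energy. The potential was trained to match ωB97M-V/def2-TZVPD.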